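`N#Cc1cccc([C:8]2=[CH:6][CH2:3][CH2:4]2)c1>>N#Cc1cccc([C:8]([CH:6]=[CH2:3])=[CH2:4])c1`

`O=C(C(F)(F)F)[C:8]1=[CH:6][CH2:3][CH2:4]1>>O=C(C(F)(F)F)[C:8]([CH:6]=[CH2:3])=[CH2:4]`

The pair shown is made of two reactions of a single class: each time, from left to right as drawn, an electrocyclic ring opening of a cyclobutene.

The 3-cyanophenyl member and the trifluoroacetyl member share one four-membered carbon ring, made up of C8, C6, C3 and C4, with its double bond between C8 and C6. That cyclobutene, carrying a single group on C8, stands on the left-hand side of each reaction. On the right-hand side of each stands an open-chain diene, with C3 and C4 as its two methylene ends and the group still on C8. The change in bonding is the same in both members. C3-C4 breaks, and the ring is gone. C3-C6 rises to a double bond, C8-C4 rises to a double bond, and C6-C8 drops to a single bond. The one group that is changed is the group on C8, an atom whose bonds change, and it stands there on both sides. In the 3-cyanophenyl member, a benzene ring is bound to C8 through one ring carbon, and its cyano group lies further off, at the next ring position but one. In the trifluoroacetyl member, a carbonyl carbon is bound to C8, and the carbonyl oxygen and the trifluoromethyl group are attached to that carbon.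

Two reaction energies within 1.0 kcal/mol of each other are too close to call; otherwise the more negative one is named as the lower; right-hand side less left-hand side, taken between the reactant and the product, each at its lowest located minimum: that is either member's reaction energy; the same structures, optimised at B3LYP-D3(BJ)/def2-SVP, are used for both kinds of energy, and the harmonic frequencies come from that level; the four reaction energies are computed at B3LYP-D3(BJ)/def2-SVP for the gas phase; free energy is meant at 298.15 K, with each molecule as an ideal gas at 1 atm.

The reaction energies in electronic energy are -5.9 kcal/mol (the 3-cyanophenyl member) and -4.3 kcal/mol (the trifluoroacetyl member); the difference comes to 1.6 kcal/mol, and the lower value belongs to the 3-cyanophenyl member.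

The 3-cyanophenyl member has a reaction energy of -6.9 kcal/mol in free energy, the trifluoroacetyl member one of -4.9 kcal/mol, so that the 3-cyanophenyl member lies 2.0 kcal/mol lower.

Run the trifluoroacetyl member's reaction forwards and the 3-cyanophenyl member's backwards, on paper: the energy of that exchange is the trifluoroacetyl member's reaction energy less the 3-cyanophenyl member's.

The step from electronic energy to free energy changes the reaction energy of the 3-cyanophenyl member by -1.0 kcal/mol and that of the trifluoroacetyl member by -0.6 kcal/mol; the difference reads +1.6 kcal/mol in electronic energy and +2.0 kcal/mol in free energy and so changes by 0.4 kcal/mol.

The count for this class covers 177 pairs built from 120 reactions: a reaction energy shifts by 1.2 kcal/mol in the median, a difference by 0.4 kcal/mol (sizes only); eight in ten differences change by 0.7 kcal/mol at most; of 114 pairs with a lower member in electronic energy, that member is still the lower in free energy in 108, the other one in none, and the call is too close in 6; the pairs counted for the class include this pair.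

For one more pair from the class, the difference in electronic energy serves as the estimate in free energy, to within 0.7 kcal/mol eight times out of ten; of the 114 ranked pairs the ranking survives in 108; a difference changes by 0.4 kcal/mol in the median, a reaction energy on its own shifts by 1.2 kcal/mol: at least twice as much; the accuracy of the harmonic treatment is not what these counts test.

Held against that rule, this pair's difference changes by 0.4 kcal/mol, within the rule's 0.7 kcal/mol; the 3-cyanophenyl member stays the lower member, in electronic energy and in free energy.

How often such an estimate holds was counted on some computed cases of the class; for further cases it may hold less often.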